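In `C[C:8](=[CH2:2])[CH2:7][S@:5](C)=[N:1]S(=O)(=O)c1ccncc1>>C[C:8]([CH2:2][N:1](S(=O)(=O)c1ccncc1)[S:5]C)=[CH2:7]`, C2-N1 is the bond to be made and C7-S5 the bond to be broken. The atoms N1, S5, C7, C8 and C2 form an open chain in the reactant, and the new bond joins the two ends of that chain. C2-C8 drops to a single bond, and C8-C7 rises to a double bond. S5 and N1 remain joined in both structures, drawn with a double bond on the left and a single bond on the right. S5 keeps its methyl group, C8 keeps its methyl group, and N1 keeps the sulfonyl group with its pyridine ring. In the product, N1 carries three groups: the allylic carbon C2, the sulfur S5 and the sulfonyl sulfur. C7 has become the terminal methylene end of the alkene.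

As drawn, from left to right, this step is a [2,3] rearrangement of an allyl sulfilimine to an N-allyl sulfenamide.

One saddle point connects these two structures, yet the word barrier can stand for several correct numbers. How high does the saddle point lie? From which starting point is that height counted? What happens to the number when the energy method changes and the geometries stay the same?

What follows is electronic energy at ωB97M-V/def2-TZVP on geometries from B3LYP-D3(BJ)/def2-SVP in the gas phase, with each barrier counted from the reactant at its lowest located minimum, wherever nothing else is named. On this basis the step has a 21.5 kcal/mol barrier above the reactant at its lowest located minimum, in electronic energy at ωB97M-V/def2-TZVP//B3LYP-D3(BJ)/def2-SVP in the gas phase.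

The starting point comes next. This step has one reactant molecule, and the path itself begins in a minimum of its own, which gives the count a second origin. From that origin the calculation gives a 20.4 kcal/mol barrier above the minimum at the reactant end of the path, in electronic energy at ωB97M-V/def2-TZVP//B3LYP-D3(BJ)/def2-SVP in the gas phase.

The energy method is the other variable, and here the structures are held fixed. Across five methods, the barrier in electronic energy above the reactant at its lowest located minimum in the gas phase, always with the saddle point and the minima on both sides as optimised at B3LYP-D3(BJ)/def2-SVP, comes to 10.8 kcal/mol at B3LYP-D3(BJ)/def2-SVP, 11.8 kcal/mol at B3LYP/6-31G(d), 17.1 kcal/mol at ωB97X-D/6-311+G(d,p), 21.2 kcal/mol at ωB97X-D/def2-TZVP and 21.5 kcal/mol at ωB97M-V/def2-TZVP. Each value can also be set against the method that produced the geometries. For the first comparison, from B3LYP-D3(BJ)/def2-SVP to B3LYP/6-31G(d)//B3LYP-D3(BJ)/def2-SVP the barrier, counted from the reactant at its lowest located minimum, moves by 1.0 kcal/mol: the two values count as about the same; both barriers are in electronic energy in the gas phase. The second comparison is this: from B3LYP-D3(BJ)/def2-SVP to ωB97X-D/6-311+G(d,p)//B3LYP-D3(BJ)/def2-SVP the barrier, counted from the reactant at its lowest located minimum, rises by 6.3 kcal/mol; both barriers are in electronic energy in the gas phase. In the third, from B3LYP-D3(BJ)/def2-SVP to ωB97X-D/def2-TZVP//B3LYP-D3(BJ)/def2-SVP the barrier, counted from the reactant at its lowest located minimum, rises by 10.4 kcal/mol; both barriers are in electronic energy in the gas phase.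

The path ends at the N-allyl sulfenamide. The step has a -17.7 kcal/mol reaction energy between the minima at the two ends of the path, in electronic energy at ωB97M-V/def2-TZVP//B3LYP-D3(BJ)/def2-SVP in the gas phase. It also shows a -26.2 kcal/mol reaction energy between the minima at the two ends of the path, in electronic energy at B3LYP-D3(BJ)/def2-SVP in the gas phase.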